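The bonds to be made and broken are named by the atom labels of the reaction `CCC[C:1]#[N+:5][S-:4].CCS[CH:2]=[CH2:7]>>CCC[C:1]1=[N:5][S:4][CH2:7][C@@H:2]1SCC`. The step drawn here, read from left to right, is a 1,3-dipolar cycloaddition of a nitrile sulfide to an alkene. The nitrile sulfide `CCC[C:1]#[N+:5][S-:4]` is a chain of C1, N5 and S4. C1 carries a propyl group and is joined to N5 by a triple bond. N5 bears the formal positive charge, and S4, bonded to N5 alone, bears the formal negative charge. The alkene `[CH2:7]=[CH:2]SCC` has two carbons of different kinds. C2 carries one hydrogen and an ethylsulfanyl group, attached through its sulfur atom, whereas C7 is an unsubstituted methylene end with two hydrogens. Two bonds form, and both link the two molecules. C1-C2 joins the propyl-bearing carbon of the nitrile sulfide to the substituted carbon of the alkene. S4-C7 joins the end sulfur atom to the methylene end. No bond breaks outright. C2-C7 drops to a single bond, and C1-N5, drawn as a triple bond in the reactant, is drawn as a double bond in the product. The nitrogen-sulfur bond is drawn single on both sides, and the propyl and ethylsulfanyl groups are unchanged as drawn. What is new in the product `CCC[C:1]1=[N:5][S:4][CH2:7][C@@H:2]1SCC` is a ring of five atoms, closed by the two new bonds, and it carries no formal charges. C1 now bears the propyl group, a double bond to N5 and a bond to C2, while C2 is a stereocentre bearing hydrogen, the ethylsulfanyl group, C1 and C7. The geometries come from B3LYP-D3(BJ)/def2-SVP; the barriers, electronic energies in the gas phase, count from the separated molecules. This step's barrier is 14.6 kcal/mol at B3LYP/def2-SVP and 3.4 kcal/mol at B3LYP-D3(BJ)/def2-SVP: it moves by -11.2 kcal/mol. Of its class 453 steps are computed alike: for them that move has a median of -9.6 kcal/mol, and eight of ten lie between -11.5 kcal/mol and -7.5 kcal/mol: this step lies inside that span. The barrier at B3LYP/def2-SVP with the class's median added came within 2.1 kcal/mol of the barrier at B3LYP-D3(BJ)/def2-SVP in eight of ten or more of these steps: allow for as much on a next step of the class. Held against this step: the sum, 5.0 kcal/mol, lies 1.6 kcal/mol from the barrier at B3LYP-D3(BJ)/def2-SVP, 3.4 kcal/mol: inside the allowance.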